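Which bonds change in `[H]/[N:1]=[CH:3]/C(O)C[CH:6]([OH:7])[CH2:5]O>>OC(C[CH:6]=[O:7])[CH:3]([NH2:1])[CH2:5]O`, and what is its barrier in two kinds of calculation?

Two bonds have to be made, C5-C3 and N1-H7, and two have to be broken, C6-C5 and O7-H7. A class means here the same pattern of bonds that form, break or change their order, between the same elements; its members are steps of two public data sets, computed anew.

Take the reactant along its open chain of five carbons. At one end stands C3, which bears one hydrogen and is double-bonded to N1. N1 carries a single hydrogen, so this end of the chain is an imine. C3 is joined to a carbon with a hydroxyl group, that carbon to a methylene carbon, and the methylene carbon to C6. C6 bears one hydrogen and the hydroxyl group made of O7 and H7, and it is also joined to C5, the other end of the chain. C5 is a methylene carbon with a hydroxyl group of its own.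

Reading across the arrow, C5 leaves C6 with its hydroxyl group and its two hydrogens and lands on C3: C6-C5 breaks and C5-C3 forms. H7 passes from O7 to N1: O7-H7 breaks and N1-H7 forms. C6-O7 rises to a double bond, and C3-N1 drops to a single bond. At the saddle point the reacting atoms form a ring of six atoms: C5, C3, N1, H7, O7 and C6, in that order around the ring.

The product is again an open chain of five carbons. C3 now bears an amino group, one hydrogen and C5, and C6 has become an aldehyde carbon with O7 as its oxygen.

Counted from the minimum at the reactant end of the path: electronic energies, gas phase, geometries from B3LYP-D3(BJ)/def2-SVP throughout. The barrier of this step: 68.8 kcal/mol at M06-2X/def2-TZVP; 68.5 kcal/mol at ωB97M-V/def2-TZVP; the move, -0.3 kcal/mol. That move has a median of -0.4 kcal/mol in its class (31 steps computed alike) and runs from -1.3 kcal/mol to +0.8 kcal/mol in eight of ten: this step lies inside that span. Between M06-2X/def2-TZVP and ωB97M-V/def2-TZVP the class's median move is small, -0.4 kcal/mol: on a next step of this class computed alike it is the allowance that counts: 1.2 kcal/mol around the barrier at M06-2X/def2-TZVP with the median added, as in eight of ten or more of these steps. This step's own sum, 68.4 kcal/mol, misses its barrier at ωB97M-V/def2-TZVP by 0.1 kcal/mol: within the allowance; taken as it is, the barrier at M06-2X/def2-TZVP misses that at ωB97M-V/def2-TZVP by 0.3 kcal/mol; this step is itself among the 31 steps counted.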